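Question: how high is the barrier for moving the allyl group of `[CH2:9]=[CH:2][CH2:1][O:4][c:11]1[cH:5][cH:7][cH:6]c(-c2cc(F)cc(F)c2)c1` from oxygen to a ring carbon, and how far does that number differ from level to level on the same optimised structures?

In `[CH2:9]=[CH:2][CH2:1][O:4][c:11]1[cH:5][cH:7][cH:6]c(-c2cc(F)cc(F)c2)c1` the allyl group is bound through C1 to O4, and O4 is bound to the ring carbon C11. C5, next to C11 in the ring, carries a hydrogen. The difluorophenyl group stands on the ring carbon one atom away from C11 on the other side. In `[CH2:1]=[CH:2][CH2:9][C@@H:5]1[CH:7]=[CH:6]C(c2cc(F)cc(F)c2)=C[C:11]1=[O:4]`, C5 carries both that hydrogen and the allyl group, now attached through C9, and C11 is a carbonyl carbon. The six-membered carbon ring remains, with a hydrogen-bearing sp-three centre at C5 in place of an aromatic ring carbon.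

So C5-C9 forms and O4-C1 breaks. C11-O4 and C1-C2 each rise to a double bond, and so does C7-C6. C5-C11, C2-C9 and C5-C7 each drop to a single bond.

The saddle point and the minima on both sides were optimised at B3LYP-D3(BJ)/def2-SVP in gas phase. At the saddle point, six of the labelled atoms form a ring in a chair, and a bond that changes lies outside it. Every other level here is a single point on these geometries.

What does the step cost? Here energies are given in electronic energy at B3LYP-D3(BJ)/def2-SVP in the gas phase, unless something else is named, and a barrier is counted from the reactant at its lowest located minimum. The calculation finds a 34.7 kcal/mol barrier in electronic energy above the reactant at its lowest located minimum at B3LYP-D3(BJ)/def2-SVP in the gas phase. The two sides of the step are separated by a reaction energy in electronic energy between the separate, relaxed molecules of the two sides at B3LYP-D3(BJ)/def2-SVP in the gas phase that comes to 10.9 kcal/mol.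

What comes out with a different basis set under the same functional? Single points on those geometries yield a 32.7 kcal/mol barrier in electronic energy above the reactant at its lowest located minimum at B3LYP-D3(BJ)/6-31G(d)//B3LYP-D3(BJ)/def2-SVP in the gas phase. For the two sides they yield a reaction energy in electronic energy between the separate, relaxed molecules of the two sides at B3LYP-D3(BJ)/6-31G(d)//B3LYP-D3(BJ)/def2-SVP in the gas phase that comes to 9.9 kcal/mol. In electronic energy in the gas phase, the change from B3LYP-D3(BJ)/def2-SVP to B3LYP-D3(BJ)/6-31G(d)//B3LYP-D3(BJ)/def2-SVP lowers the barrier, counted from the reactant at its lowest located minimum, by 2.0 kcal/mol.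

Two other functionals come next, each with the basis set of the geometry's own level. What does the first of them give? Its single points on the same geometries yield a 37.8 kcal/mol barrier in electronic energy above the reactant at its lowest located minimum at PBE0-D3(BJ)/def2-SVP//B3LYP-D3(BJ)/def2-SVP in the gas phase. The two sides are separated by a reaction energy in electronic energy between the separate, relaxed molecules of the two sides at PBE0-D3(BJ)/def2-SVP//B3LYP-D3(BJ)/def2-SVP in the gas phase that comes to 10.6 kcal/mol. In electronic energy in the gas phase, the change from B3LYP-D3(BJ)/def2-SVP to PBE0-D3(BJ)/def2-SVP//B3LYP-D3(BJ)/def2-SVP raises the barrier, counted from the reactant at its lowest located minimum, by 3.2 kcal/mol.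

And the second? Its single points on the same geometries yield a 42.5 kcal/mol barrier in electronic energy above the reactant at its lowest located minimum at ωB97X-D/def2-SVP//B3LYP-D3(BJ)/def2-SVP in the gas phase. The two sides are separated by a reaction energy in electronic energy between the separate, relaxed molecules of the two sides at ωB97X-D/def2-SVP//B3LYP-D3(BJ)/def2-SVP in the gas phase that comes to 10.0 kcal/mol. In electronic energy in the gas phase, the change from B3LYP-D3(BJ)/def2-SVP to ωB97X-D/def2-SVP//B3LYP-D3(BJ)/def2-SVP raises the barrier, counted from the reactant at its lowest located minimum, by 7.8 kcal/mol.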